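`FC(F)(F)[C@@H:9]([CH:7]=[CH2:4])[O:3][C:6](C(Cl)(Cl)Cl)=[NH:8]`

Notes to self on this step. Read the drawing first. C9 carries the trifluoromethyl group and one hydrogen, and it is bonded to O3 and to C7. C7 is the inner carbon of the vinyl unit, and C4 is its methylene end. O3 leads on to C6, which carries the trichloromethyl group and a double bond to N8, and N8 carries one hydrogen. So one halogenated group sits on C9 and the other sits on C6, on either side of O3 in the chain of reacting atoms. C9 is a stereocentre in the reactant.

The whole step as drawn, with labels on the reacting atoms: `FC(F)(F)[C@@H:9]([CH:7]=[CH2:4])[O:3][C:6](C(Cl)(Cl)Cl)=[NH:8]>>FC(F)(F)/[CH:9]=[CH:7]\[CH2:4][NH:8][C:6](C(Cl)(Cl)Cl)=[O:3]`.

As drawn, from left to right, this step is a [3,3]-sigmatropic rearrangement of an allylic imidate to an amide (the Overman type).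

Reading across the arrow, N8-C4 forms and O3-C9 breaks. C6-O3 rises to a double bond and C9-C7 rises to a double bond, while N8-C6 drops to a single bond and C7-C4 drops to a single bond. The product side shows C4 as a methylene group on N8, with the trifluoromethyl group and C4 on the same side of the C9-C7 double bond. C6 now bears O3 as a carbonyl oxygen, and the drawn product has no stereocentre. The reacting atoms O3, C6, N8, C4, C7 and C9 form a ring of six atoms at the transition state, a chair in the calculation.

What should happen, going by the structures alone? The forecaster reasoned that a shift over six atoms should pass through a single transition state. It expected no intermediate on the way. It thought the open question would be whether breaking and making are synchronous. The forecaster argued that the trifluoromethyl group should destabilise any cationic character at C9. It reasoned that the system would therefore resist stretching O3-C9 until the bond at the other end was well developed. It thought the imidate nitrogen should be a reasonable nucleophile toward C4. The forecaster concluded that N8-C4 would change ahead of O3-C9. It judged the transition state to be central overall. For the height of the barrier, the forecaster reasoned that the trifluoromethyl group would raise the cost of loosening O3-C9, and, mistakenly, that the trichloromethyl group would make the imidate nitrogen a better donor, when this electron-withdrawing group in fact makes it a poorer one.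

Now the path itself, from the reactant end to the product end. For everything below, unless something else is named, an energy here is an electronic energy at B3LYP-D3(BJ)/def2-SVP in the gas phase, and a barrier is counted from the minimum at the reactant end of the path. On the bonds, bond orders are Wiberg bond orders in the IAO basis.

How does the path run as a whole? The blind forecast that the path would run in one stage holds: the path runs in one stage.

Where on it does the transition state lie? The transition state comes at 43% of the stretch of the path in which the bonds change. At that point, look at the forming and the breaking bond: 43% into the stretch of the path in which the bonds change, the electronic energy at B3LYP-D3(BJ)/def2-SVP in the gas phase stands at 36.0 kcal/mol above the minimum at the reactant end of the path; N8-C4 is 2.14 Å long (bond order 0.33), O3-C9 is 1.88 Å long (0.44). On the place of the saddle point, the blind forecast that the transition state would be central holds: judged by how far the bond changes have come, the transition state is central.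

How high is it? The climb to this point comes out as a barrier of 36.0 kcal/mol in electronic energy above the minimum at the reactant end of the path at B3LYP-D3(BJ)/def2-SVP in the gas phase. Beside it stands a barrier of 41.7 kcal/mol in electronic energy above the minimum at the reactant end of the path at ωB97M-V/def2-TZVP//B3LYP-D3(BJ)/def2-SVP in the gas phase. The blind forecast of 30.0 kcal/mol for the barrier in electronic energy above the minimum at the reactant end of the path at B3LYP-D3(BJ)/def2-SVP in the gas phase lies 6.0 kcal/mol under the calculated value.

Now the two bonds against each other along the stretch. N8-C4 reaches half of its change at 54% of the stretch of the path in which the bonds change, and O3-C9 reaches half of its change at 41% of that stretch. As for the sequence, the blind forecast that N8-C4 would change before O3-C9 along the path has the numbers leaning against it: they put O3-C9 ahead, though not by enough on every measure for a firm call.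

Past the transition state, the same pair is worth a second look: 76% into the stretch of the path in which the bonds change, the electronic energy at B3LYP-D3(BJ)/def2-SVP in the gas phase stands at 21.3 kcal/mol above the minimum at the reactant end of the path; N8-C4 is 1.76 Å long (bond order 0.78), O3-C9 is 2.17 Å long (0.10).

The point at 76% of that stretch is not the path's end: its energy stands 39.7 kcal/mol above the minimum at the product end of the path. The calculation gives a -18.4 kcal/mol reaction energy in electronic energy between the minima at the two ends of the path at B3LYP-D3(BJ)/def2-SVP in the gas phase.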